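`C/[CH:1]=[NH+:6]\[CH-:9]C.[CH2:5]=[CH2:7]`

Two bonds have to be made in this step, C7-C1 and C5-H6, and one has to be given up: N6-H6 breaks. The partners are `C/[CH:1]=[NH+:6]\[CH-:9]C`, in which N6 carries both the formal positive charge and the hydrogen H6 and stands between the two carbons C1 and C9, and ethene, `[CH2:5]=[CH2:7]`. The product is the imine `C[CH:1]([CH2:7][CH3:5])/[N:6]=[CH:9]/C`. As drawn, C1 has become a saturated carbon that bears the new ethyl group, built from C7 and C5 and completed by H6. The double bond to nitrogen, drawn at C1-N6 on the reactant side, is drawn at C9-N6 in the product; C7-C5 drops to a single bond. Of the six named atoms, five form the ring at the transition state, namely C1, C7, C5, H6 and N6. C9 stands outside that ring, attached to N6.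

The drawn structures fix what changes and leave the course of the change open. Where on the path does the transition state lie, and how high is it? Is the hydrogen handed from N6 to C5 in a single motion, or does H6 leave nitrogen and reach carbon at separate times? How do the three distances stand at the top, and how do they stand near the product end?

Two conventions are needed at this point. As to bonding, the bond orders are of Wiberg's kind, in the IAO basis. As to energies, unless something else is named, an energy here is an electronic energy at B3LYP-D3(BJ)/def2-SVP in the gas phase, and a barrier is counted from the complex of the two partners.

The place to look is the five-membered ring at its summit, where H6 sits between N6 and C5 while C7 faces C1. In the calculation, 52% into the stretch of the path in which the bonds change, the electronic energy at B3LYP-D3(BJ)/def2-SVP in the gas phase stands at 17.6 kcal/mol above the complex of the two partners; C5-H6 is 1.71 Å long (bond order 0.24), C7-C1 is 2.10 Å long (0.46), N6-H6 is 1.14 Å long (0.62). This point is the top of the profile, and the climb to it amounts to a 17.6 kcal/mol barrier in electronic energy above the complex of the two partners at B3LYP-D3(BJ)/def2-SVP in the gas phase. A single-point evaluation on the same geometries returns a 20.5 kcal/mol barrier in electronic energy above the complex of the two partners at ωB97M-V/def2-TZVP//B3LYP-D3(BJ)/def2-SVP in the gas phase.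

The question of the hydrogen concerns the pair of bonds that share H6. For this pair the computed path is explicit: along the path N6-H6 and C5-H6 change together. The relation of the carbon-carbon bond to either of these two is a matter on which the present discussion makes no statement.

What remains is the product end of the path. The quantities to read there are the separation of H6 from the nitrogen it has left, its distance to C5, and the length of the contact between C7 and C1. The optimised path shows that 98% into the stretch of the path in which the bonds change, the electronic energy at B3LYP-D3(BJ)/def2-SVP in the gas phase stands at 30.4 kcal/mol below the complex of the two partners; C5-H6 is 1.09 Å long (bond order 0.91), C7-C1 is 1.74 Å long (0.92), N6-H6 is 1.96 Å long (0.04).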